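Notes to self, one step, to be redone from the structures alone: `Fc1ccc(-c2cc[n:3]cc2)cc1.[CH2:6]1[O:4][O:9]1>>Fc1ccc(-c2cc[n+:3]([O-:4])cc2)cc1.[CH2:6]=[O:9]`.

The forecaster's first thought was that the lone pair on N3 would attack the ring oxygen O4. The step drawn here, read from left to right, is an oxidation of a pyridine at nitrogen to its N-oxide by a dioxirane. Partner A is `Fc1ccc(-c2cc[n:3]cc2)cc1`, which bears N3, and partner B is `[CH2:6]1[O:4][O:9]1`, which bears O4, C6 and O9.

Reading the drawing before going on: the pyridine is a six-membered ring with one nitrogen, and the fluorinated phenyl ring hangs on the carbon opposite that nitrogen. The dioxirane is a three-membered ring of one carbon and two oxygens. On the right of the arrow, N3 carries O4, with a formal plus on N3 and a formal minus on O4. C6 and O9 leave as a small molecule of their own. N3-O4 forms. O4-O9 breaks, and O4-C6 breaks as well. O9-C6 rises to a double bond.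

Now the forecaster's line of thought. The forecaster reasoned that the fluorinated aryl group would leave the lone pair on N3 only slightly less available than in an unsubstituted pyridine. It judged that a pyridine would be a moderate nucleophile. It expected the attack to run along a localized lone pair. The forecaster reasoned that a weak peroxide bond and the incipient carbonyl on C6 and O9 would make the transfer heavily exothermic. It inferred that the transition state would be early. The forecaster pictured the nitrogen-oxygen distance there as still long against its final value. It expected the oxygen-oxygen bond to be only partly stretched from its resting length. The forecaster reasoned that a barrier above the complex would have to include the cost of organizing the two partners. It then guessed one figure for that barrier and one for each of the two distances.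

Time to turn to the calculation. For the record, here the level is ωB97M-V/def2-TZVP//B3LYP-D3(BJ)/def2-SVP in the gas phase, energies are told in free energy (harmonic, 1 atm) and a barrier is measured from the complex of the two partners, save where something else is named. By bond order is meant the Wiberg bond order in the IAO basis, by charge the IAO charge, at B3LYP-D3(BJ)/def2-SVP.

Between the two ends of the path the calculation locates a saddle point with a single imaginary frequency of 454i cm-1. Which bonds carry that mode? N3-O4 makes up 49% of the stretching of the three forming and breaking bonds in the imaginary mode, O4-O9 makes up 40% of the stretching of the three forming and breaking bonds in the imaginary mode, and O4-C6 makes up 11% of the stretching of the three forming and breaking bonds in the imaginary mode.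

Now the geometry, bond by bond. The path ends with N3-O4 measuring 1.27 Å at the product end of the path. The optimised structure has N3-O4 measuring 1.78 Å at the transition state. The forecast of 2.00 Å for N3-O4 proved 0.22 Å too long.

On to the peroxide link. The path opens with O4-O9 measuring 1.49 Å at the reactant end of the path. Next comes O4-O9 measuring 1.94 Å at the transition state. The forecast of 1.80 Å for O4-O9 proved 0.14 Å too short, which counts as a hit.

The third bond runs from O4-C6 measuring 1.38 Å at the reactant end of the path to O4-C6 measuring 1.45 Å at the transition state.

Charges are worth reading atom by atom, each at both points of the path. The nitrogen shows -0.29 e on N3 at the reactant end of the path and then -0.01 e on N3 at the transition state. The transferred oxygen shows -0.23 e on O4 at the reactant end of the path and then -0.30 e on O4 at the transition state. The oxygen that leaves with the carbon shows -0.23 e on O9 at the reactant end of the path and then -0.48 e on O9 at the transition state.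

Bond orders next, since lengths alone give no scale for progress. The saddle structure carries an N3-O4 bond order of 0.51, an O4-O9 bond order of 0.45 and an O4-C6 bond order of 0.84. The remaining ring bond stands at an O9-C6 bond order of 1.19.

How far has each bond come on its way from one end to the other? N3-O4 stands at 41% of its change in bond order. O4-O9 stands at 56% of its change in bond order. O4-C6 stands at 14% of its change in bond order. On average the three forming and breaking bonds stand at 37% of their change in bond order. The blind forecast that the transition state would be early holds: the transition state is early.

What about the frontier orbitals of the two partners? Here the gap from the HOMO of partner A to the LUMO of partner B at B3LYP-D3(BJ)/def2-SVP, 6.0 eV, and the gap from the HOMO of partner B to the LUMO of partner A at B3LYP-D3(BJ)/def2-SVP, 6.1 eV, are about the same.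

What does the distortion cost each partner? The electronic distortion energy of partner B at B3LYP-D3(BJ)/def2-SVP in the gas phase, 32.7 kcal/mol, is larger than that of partner A, 1.5 kcal/mol.

Over the whole step the calculation has a reaction energy that comes to -28.9 kcal/mol in free energy (harmonic, 1 atm) between the minima at the two ends of the path at ωB97M-V/def2-TZVP//B3LYP-D3(BJ)/def2-SVP in the gas phase.

That leaves the height of the barrier itself.

Level after level on the same structures (the saddle point and the minima on both sides, from B3LYP-D3(BJ)/def2-SVP), the barrier in free energy (harmonic, 1 atm) above the complex of the two partners in the gas phase reads 17.4 kcal/mol at B3LYP-D3(BJ)/def2-SVP, 27.7 kcal/mol at M06-2X/6-311+G(d,p), 29.6 kcal/mol at M06-2X/def2-TZVP, 20.8 kcal/mol at PBE0-D3(BJ)/def2-SVP and 26.2 kcal/mol at ωB97M-V/def2-TZVP. The blind forecast of 13.0 kcal/mol for the barrier in free energy (harmonic, 1 atm) above the complex of the two partners at ωB97M-V/def2-TZVP//B3LYP-D3(BJ)/def2-SVP in the gas phase proved 13.2 kcal/mol too low.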